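Which groups sit on the reacting atoms? In `C/[N:5]=[N+:2](\C)[N-:9]c1ccccc1F` three nitrogens form a chain, N5, N2 and N9. N5 carries a methyl group and is double-bonded to N2. N2 carries a second methyl group and a formal positive charge. N9 carries a formal negative charge and a phenyl ring, and that ring has fluorine on the carbon next to the one bonded to N9. In `Br[C:6]#[CH:1]` a triple bond joins C6, which carries bromine, to C1, which carries hydrogen.

What does the step join to what? It is drawn as `C/[N:5]=[N+:2](\C)[N-:9]c1ccccc1F.Br[C:6]#[CH:1]>>C[N:5]1[N:2](C)[N:9](c2ccccc2F)[C:6](Br)=[CH:1]1`.

The step drawn here, read from left to right, is a 1,3-dipolar cycloaddition of an azimine to an alkyne.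

Which bonds are new on the product side? N5-C1 and N9-C6 are the new bonds. The new bond N5-C1 joins the methyl-bearing end of the nitrogen chain to the hydrogen-bearing carbon. The new bond N9-C6 joins the aryl-bearing end to the bromine-bearing carbon. The product is a ring of five atoms, three nitrogens and two carbons.

Which bonds are gone? The drawing removes no bond between two atoms outright, and two multiple bonds lose order instead. N5-N2 drops to a single bond. C1-C6, a triple bond in the alkyne, drops to a double bond, and this double bond lies in the ring.

What becomes of the formal charges? The product is drawn with none, and N2 and N9 are neutral there.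

One set of geometries, optimised at B3LYP-D3(BJ)/def2-SVP, serves both levels; electronic energies in the gas phase are used throughout; reaction energies are differences between the separate, relaxed molecules of the two sides. The reaction energy of this step is -59.3 kcal/mol at B3LYP-D3(BJ)/def2-SVP, -50.8 kcal/mol at B3LYP-D3(BJ)/def2-TZVP; that is a shift of +8.5 kcal/mol. Within the class, over 413 counted steps, shifts run from +7.8 kcal/mol to +11.4 kcal/mol in eight cases of ten, with a median of +9.5 kcal/mol; this step is among those counted and lies inside that span. For a further step in this class, add 9.5 kcal/mol to its reaction energy at B3LYP-D3(BJ)/def2-SVP to estimate the one at B3LYP-D3(BJ)/def2-TZVP, give or take 1.9 kcal/mol, that span's farthest reach from its median; the margin is on the shift between the two levels alone, not on how accurate either level is. Worked on this step, -59.3 kcal/mol plus 9.5 kcal/mol makes -49.8 kcal/mol, where B3LYP-D3(BJ)/def2-TZVP gives -50.8 kcal/mol; 1.0 kcal/mol apart, inside the margin.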